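What can be read off the drawings before any number is asked for? Take the methyl member, `C[C:4](C)=[C:9](N)/[N:8]=[CH:1]\C>>C[C:4]1(C)[C:9](N)=[N:8][CH:1]1C`, and the amino member, `C[C:4](C)=[C:9](N)/[N:8]=[CH:1]\N>>C[C:4]1(C)[C:9](N)=[N:8][CH:1]1N`. In both, a chain of four atoms runs from C4 over C9 and N8 to C1. C4 carries two methyl groups, C9 carries an amino group, and C1 carries one hydrogen and the group that varies: a methyl group in one member, an amino group in the other. In the product the C4-C1 bond forms, and a four-membered ring stands where the open chain was. The drawn double bond C9-C4 drops to a single bond, C9-N8 rises to a double bond, and C1-N8 drops to a single bond. The varied group thus sits directly on an atom that receives the new bond, and that atom is also one partner of the carbon-nitrogen double bond that is given up.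

What would such a change do to the barrier? The forecaster reasoned that an amino group on C1 would share its lone pair with the neighbouring double bond and with the whole chain. It reasoned that this stabilisation would belong to the reactant in full. The twisting and pyramidalising at C1 that ring closure demands should break that overlap at the transition state, so the barrier would go up. The forecaster argued further, on the mistaken premise that both chain ends would be rich in electrons in the amino member (C4 is, but C1 is an electron-poor amidine carbon), that the new bond would draw little help from polarity. A methyl group was expected to give the reactant only slight help and to forfeit little of it. The forecaster therefore expected the methyl member to have the lower barrier.

Before any energy can be weighed, its convention has to be fixed: unless something else is named, an energy here is an electronic energy at B3LYP-D3/TZVP in the gas phase, and a barrier is counted from the reactant as the data set optimised it on its own. The energies are the RGD1 data set's own, at B3LYP-D3/TZVP; the set assigned each saddle point to its reaction with a trained classifier and reports no path followed from any of them at a DFT level; bond orders and charges are ours, at B3LYP-D3(BJ)/def2-SVP on the data set's geometries. On which member stands where: the blind forecast that the methyl member would have the lower barrier holds: the barrier in electronic energy at B3LYP-D3/TZVP in the gas phase (above the reactant as the data set optimised it on its own) for the methyl member, 37.7 kcal/mol, is lower than that for the amino member, 44.6 kcal/mol. As for the size of the difference, the blind forecast of 3.0 kcal/mol for the gap by which the methyl member would lie below the other, both barriers taken in electronic energy at B3LYP-D3/TZVP in the gas phase (above the reactant as the data set optimised it on its own), came out 3.9 kcal/mol too small. Set side by side, the barrier in electronic energy at B3LYP-D3/TZVP in the gas phase (above the reactant as the data set optimised it on its own) of the amino member lies 6.9 kcal/mol above that of the methyl member.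

Where does each closure come out in energy? The calculation answers that the reaction energy in electronic energy at B3LYP-D3/TZVP in the gas phase (between the molecules of the two sides, each as the data set optimised it on its own) for the methyl member, -1.6 kcal/mol, is lower than that for the amino member, 10.1 kcal/mol.

What do the two saddle points look like? One convention is needed here too: the charges are IAO charges and the bond orders are of Wiberg's kind, in the IAO basis, at B3LYP-D3(BJ)/def2-SVP on the data set's geometries. The bond to ask about is C4-C1, with the varied group on one of its atoms. For it, the share of its change in bond order that C4-C1 has made at the transition state of the methyl member, 46%, is larger than that at the transition state of the amino member, 38%. On the position of each saddle point, the transition state of the methyl member is central, and the transition state of the amino member is early.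

What charge sits on the atom that bears the varied group? At C1, the charge on C1 at the transition state of the amino member, 0.17 e, is more positive than that at the transition state of the methyl member, 0.06 e. And at the other side of the new bond, the charge on C4 at the transition state of the methyl member, -0.08 e, is more positive than that at the transition state of the amino member, -0.16 e.

Does the charge on C4 go along with the barrier in this pair? In this pair the lower barrier in electronic energy at B3LYP-D3/TZVP in the gas phase goes with the less negative charge on C4 at the transition state.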